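`C/[N:7]=[N+:5](\C)[N-:2]C(=O)C(F)(F)F.CC(=O)O[CH:9]=[CH2:3]>>CC(=O)O[C@H:9]1[N:7](C)[N:5](C)[N:2](C(=O)C(F)(F)F)[CH2:3]1`

`COC(=O)[N-:2]/[N+:5](C)=[N:7]/C.CC(=O)O[CH:9]=[CH2:3]>>COC(=O)[N:2]1[N:5](C)[N:7](C)[C@@H:9](OC(C)=O)[CH2:3]1`

The two reactions shown share their class: either one, taken from left to right as drawn, is a 1,3-dipolar cycloaddition of an azimine to an alkene.

The single change between the two structures is the group on N2: a trifluoroacetyl group in the trifluoroacetyl member, a methoxycarbonyl group in the methoxycarbonyl member. The left-hand side of each reaction holds two molecules. One is the azimine, a chain of three nitrogen atoms in which N7 carries a methyl group and a double bond to N5, N5 carries a methyl group and a positive formal charge, and N2, bonded to N5, carries the negative formal charge and the varied group. The other is the alkene, with C9 bearing the acetoxy group and C3 as its methylene end. The right-hand side holds one molecule, a saturated ring of five atoms running N2, N5, N7, C9, C3 and back to N2. This ring has two bonds that the left-hand side lacks: N7-C9 forms, and N2-C3 forms. N7-N5 drops to a single bond, and C9-C3 drops to a single bond. No bond is lost outright as drawn, and the two formal charges are absent from the right-hand side. The varied group stands directly on N2 on both sides, an atom with a new bond. Its carbonyl carbon is bonded to N2 in both members; the difference lies on that carbon, which carries a trifluoromethyl group in the trifluoroacetyl member and a methoxy group in the methoxycarbonyl member.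

The four reaction energies are electronic energies, computed at B3LYP-D3(BJ)/def2-SVP; one definition serves both members: right-hand side less left-hand side, taken between the separate, relaxed molecules of the two sides; reaction energies are ranked with their signs, the more negative being the lower, and not ranked at 1.0 kcal/mol or less apart; structures are not part of the comparison: reactants and products are the gas-phase ones in both media.

The trifluoroacetyl member's reaction energy in the gas phase amounts to -48.1 kcal/mol, the methoxycarbonyl member's to -46.9 kcal/mol; the two differ by 1.2 kcal/mol, with the trifluoroacetyl member the lower.

In a conductor-like polarizable continuum model of acetonitrile, -41.8 kcal/mol is computed as the reaction energy of the trifluoroacetyl member, -41.3 kcal/mol as that of the methoxycarbonyl member; the two differ by 0.5 kcal/mol: too close to call.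

The difference, the methoxycarbonyl member's reaction energy less the trifluoroacetyl member's, is what a formal exchange would cost or give: the methoxycarbonyl member's reaction forwards together with the trifluoroacetyl member's backwards.

The step from the gas phase to the conductor-like model of acetonitrile changes the reaction energy of the trifluoroacetyl member by +6.3 kcal/mol and that of the methoxycarbonyl member by +5.6 kcal/mol; the difference was +1.2 kcal/mol and becomes +0.5 kcal/mol: a change of 0.7 kcal/mol.

For 289 pairs from 214 reactions of the class, signs aside, the median is 6.1 kcal/mol for a reaction energy's shift and 1.0 kcal/mol for a difference's change, and 1.7 kcal/mol bounds the change in eight pairs out of ten; for the 224 pairs that can be ranked in the gas phase, the ranking in the conductor-like model of acetonitrile is the same in 193, reversed in 1 and too close to call in 30; this pair was itself counted.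

If a further pair from the class is to be judged, take the difference as it stands in the gas phase and use that value in the conductor-like model of acetonitrile: eight pairs out of ten stay within 1.7 kcal/mol; the lower member stays the lower in 193 of 224 pairs that can be ranked; the 1.0 kcal/mol of a difference compares with 6.1 kcal/mol for a reaction energy on its own: at least double; whether the continuum model is right in itself, these counts do not say.

Carried over unchanged, this pair's difference would be off by 0.7 kcal/mol, within the 1.7 kcal/mol allowed; the trifluoroacetyl member lies lower in the gas phase, while in the conductor-like model of acetonitrile no lower member can be named.

How often such an estimate holds was counted on some computed cases of the class; for further cases it may hold less often.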